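What does this step make of its two molecules, and what margin should I keep on a further step of the same class?

Start from the drawing, `Brc1ccc(-[c:2]2[n:1][n:8][cH:6][n:4][n:11]2)cc1.CO[C:5]#[CH:10]>>CO[C:5]1=[CH:10][C@:2]2(c3ccc(Br)cc3)[N:1]=[N:8][C@H:6]1[N:4]=[N:11]2`, and look at what sits on the reacting atoms. On the left stands `Brc1ccc(-[c:2]2[n:1][n:8][cH:6][n:4][n:11]2)cc1`, a six-membered ring of four nitrogens and two carbons, linked in the order C2, N1, N8, C6, N4, N11. C2 carries a para-bromophenyl group and C6 carries a hydrogen. Its partner, `[CH:10]#[C:5]OC`, is methoxyacetylene: C5 bears the methoxy group through its oxygen, C10 bears a hydrogen, and these two carbons share a triple bond.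

The step drawn here, read from left to right, is a Diels-Alder reaction of an azine with an alkyne.

On the right stands one molecule, `CO[C:5]1=[CH:10][C@:2]2(c3ccc(Br)cc3)[N:1]=[N:8][C@H:6]1[N:4]=[N:11]2`. Two bonds form. C2-C10 joins the alkyne carbon with the hydrogen to the ring carbon with the aryl group, and C6-C5 joins the alkyne carbon with the methoxy group to the ring carbon with the hydrogen. No bond is gone from the drawing outright; the changes elsewhere are changes of order. C10-C5 drops to a double bond. C2-N1, C2-N11, N8-C6 and N4-C6 each drop to a single bond, and N1-N8 and N11-N4 each rise to a double bond. C2 and C6 are now bridgeheads, each with four single bonds, and three two-atom bridges span them: C10-C5, N1-N8 and N11-N4.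

Both levels are run on one set of geometries, from B3LYP-D3(BJ)/def2-SVP; the comparison is of electronic energies in the gas phase; each reaction energy is taken between the separate, relaxed molecules of the two sides.

At M06-2X/def2-TZVP this step's reaction energy is -41.8 kcal/mol; at ωB97M-V/def2-TZVP it is -46.1 kcal/mol; the shift is -4.3 kcal/mol.

Over 182 counted steps of this class, the shift has its median at -3.1 kcal/mol; -4.0 kcal/mol to -2.2 kcal/mol holds eight of ten; this step is among those counted and lies under that span.

Given a further step of the class, the class's rule gives that step's reaction energy at ωB97M-V/def2-TZVP as the one at M06-2X/def2-TZVP less 3.1 kcal/mol, with a margin of 0.9 kcal/mol, as far as that span reaches from the median; such a margin covers the move from one level to the other and says nothing of the error left at the second.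

This step by the rule: -41.8 kcal/mol less 3.1 kcal/mol comes to -44.9 kcal/mol; the value computed at ωB97M-V/def2-TZVP is -46.1 kcal/mol; the difference, 1.2 kcal/mol, is outside the margin; the rule aside, 4.3 kcal/mol separates the value at M06-2X/def2-TZVP from the value at ωB97M-V/def2-TZVP.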